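In this case the forecaster had the structures at both ends of the step, the bonds that change, the level, the medium and the question put to it. It had no number of the calculation: no energy, no distance and no bond order. The step as drawn is `c1cc(-c2c[c:11]([O:6][CH2:8][CH:4]=[CH2:9])[cH:10][cH:3][cH:5]2)co1>>C1=C(c2ccoc2)[CH:5]=[CH:3][C@H:10]([CH2:9][CH:4]=[CH2:8])[C:11]1=[O:6]`. As drawn, from left to right, this step is a Claisen-type [3,3]-sigmatropic rearrangement of an allyl vinyl or allyl aryl ether, sulfide or amine.

The drawing alone says a good deal. In the reactant, O6 joins the ring carbon C11 to the methylene carbon C8. C8 is bonded to C4, and C4 carries a double bond to the terminal carbon C9. C10 is a ring carbon next to C11 and bears a hydrogen, and the furan ring sits on the ring carbon para to C10. In the product, C10 carries the allyl chain and a hydrogen, C11 is a carbonyl carbon, and the six-membered carbon ring is no longer aromatic. C10-C9 forms and O6-C8 breaks. C11-O6 rises to a double bond, C8-C4 rises to a double bond, and C4-C9 drops to a single bond. Within the carbon ring, C10-C11 and C10-C3 drop to single bonds and C3-C5 rises to a double bond. O6, C8, C4, C9, C10 and C11 form the ring in which the two drawn bonds change, and at the transition state these six atoms lie roughly as in the boat form of cyclohexane.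

The forecaster reasoned that the step would sacrifice the aromatic ring of the reactant. It reasoned that this loss would lift the barrier above that of an aliphatic allyl vinyl ether. The forecaster judged that a boat would cost more than a chair. A boat should suffer from eclipsing and should force the allyl fragment over the ring. The forecaster inferred a barrier in enthalpy from these two costs. The forecaster expected both partial bonds to be long at the transition state. It expected O6-C8 to be stretched from its normal length. Bond making and bond breaking should stand at roughly equal stages at that point. The ring should have lost its aromatic character only in part. The forecaster concluded that the transition state would be central.

The calculation now takes up these questions one at a time. Here the level is ωB97X-D/def2-TZVP//B3LYP-D3(BJ)/def2-SVP in the gas phase, energies are told in enthalpy and a barrier is measured from the reactant at its lowest located minimum, save where something else is named. The path has a single stage, and its saddle point carries a single imaginary frequency of 359i cm-1. How high does the path climb? The calculation arrives at a barrier that comes to 42.6 kcal/mol in enthalpy above the reactant at its lowest located minimum at ωB97X-D/def2-TZVP//B3LYP-D3(BJ)/def2-SVP in the gas phase. The blind forecast of 37.5 kcal/mol for the barrier in enthalpy above the reactant at its lowest located minimum at ωB97X-D/def2-TZVP//B3LYP-D3(BJ)/def2-SVP in the gas phase came out 5.1 kcal/mol too low. Between the two ends of the step lies a reaction energy of 6.5 kcal/mol in enthalpy between the reactant and the product, each at its lowest located minimum at ωB97X-D/def2-TZVP//B3LYP-D3(BJ)/def2-SVP in the gas phase.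

The geometry of the saddle point comes next, beginning with the forming bond. The path ends with C10-C9 measuring 1.57 Å at the product end of the path, and the optimised saddle point shows C10-C9 measuring 2.27 Å at the transition state. The forecast of 2.25 Å for C10-C9 came out 0.02 Å too short, which counts as a hit. For the breaking bond, the path opens with O6-C8 measuring 1.42 Å at the reactant end of the path, and the saddle point shows O6-C8 measuring 2.19 Å at the transition state. The forecast of 1.95 Å for O6-C8 came out 0.24 Å too short.

Distances alone leave open how far each bond has come, and a second measure speaks to that: the bond orders are of Wiberg's kind, in the IAO basis and the charges are IAO charges, at B3LYP-D3(BJ)/def2-SVP. The two drawn bonds appear with C10-C9 with a bond order of 0.34 at the transition state and O6-C8 with a bond order of 0.26. Around the six-atom ring the structure has C11-O6 with a bond order of 1.45, C8-C4 with a bond order of 1.53 and C4-C9 with a bond order of 1.43, along with C10-C11 with a bond order of 1.17. Outside that ring stand C10-C3 with a bond order of 1.27 and C3-C5 with a bond order of 1.58.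

The charges are best read in pairs, atom by atom. The oxygen has a charge of -0.33 e on O6 at the reactant end of the path and a charge of -0.46 e on O6 at the transition state. The methylene carbon it parts from has a charge of -0.04 e on C8 at the reactant end of the path and a charge of -0.16 e on C8 at the transition state. At the other end of the ring, the terminal carbon has a charge of -0.29 e on C9 at the reactant end of the path and a charge of -0.20 e on C9 at the transition state. Its ring partner has a charge of -0.21 e on C10 at the reactant end of the path and a charge of -0.16 e on C10 at the transition state.

The motion across the saddle point can be divided as well: of the stretching of the two forming and breaking bonds in the imaginary mode, C10-C9 makes up 56%. As for progress in bond order, C10-C9 stands at 36% of its change in bond order at the transition state, and O6-C8 stands at 73% of its change in bond order. At the transition state, C10-C9 is less advanced than O6-C8. Bond breaking thus runs further ahead of bond making than the forecaster's guess of roughly equal stages allowed. On average the two forming and breaking bonds stand at 55% of their change in bond order at the transition state. The blind forecast that the transition state would be central holds: the transition state is central.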